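Begin with what sits at the reacting atoms, and look at the drawing: `[CH2:2]=[S+:7][O-:3].c1cncc([C:8]#[CH:9])c1>>c1cncc([C:8]2=[CH:9][O:3][S:7][CH2:2]2)c1`. The step drawn here, read from left to right, is a 1,3-dipolar cycloaddition of a sulfine (a thiocarbonyl oxide) to an alkyne. What do you see on the left? In the sulfine, C2 is a methylene carbon with two hydrogens, double-bonded to S7; S7 bears a formal positive charge and carries O3, which bears a formal negative charge. In the alkyne, C8 and C9 share a triple bond. C9 carries one hydrogen, and C8 carries a pyridine ring, joined at the ring carbon that has one carbon between it and the ring nitrogen. And on the right? You find one neutral molecule, with a five-membered ring running C2, C8, C9, O3, S7 and back to C2, and with the pyridine ring on C8. Which bonds are new? Two bonds form: C2-C8 joins the methylene carbon to the alkyne carbon bearing the pyridine ring, and O3-C9 joins the oxygen to the alkyne carbon bearing the hydrogen. Which are gone? No link between two atoms is gone as drawn: C2-S7 drops to a single bond, and C8-C9 is drawn as a double bond on the right. The comparison is of electronic energies in the gas phase; each reaction energy is taken between the separate, relaxed molecules of the two sides; only the level of the energy changes: the geometries are those of B3LYP-D3(BJ)/def2-SVP. From B3LYP/def2-SVP to B3LYP-D3(BJ)/def2-SVP this step's reaction energy goes from -59.3 kcal/mol to -65.5 kcal/mol: the reaction energy shifts by -6.2 kcal/mol. Over 679 counted steps of this class, the shift has a median of -8.7 kcal/mol, eight of ten from -10.6 kcal/mol to -6.5 kcal/mol; this step, one of those counted, lies over that span. With a further step of this class in hand, the estimate of the reaction energy at B3LYP-D3(BJ)/def2-SVP is the value at B3LYP/def2-SVP less 8.7 kcal/mol, give or take 2.2 kcal/mol, as far as that span reaches from the median; it is the shift's spread that the margin measures: how near either level comes to the true value is another matter. On this step: -59.3 kcal/mol less 8.7 kcal/mol gives -68.0 kcal/mol; the value computed at B3LYP-D3(BJ)/def2-SVP is -65.5 kcal/mol, a gap of 2.5 kcal/mol, outside the margin. A basis as small as def2-SVP describes oxidised sulfur poorly. This step's reaction energy is better taken from ωB97M-V/def2-TZVP, which on the same geometries gives -51.3 kcal/mol.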